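`C=[C:1]1[C:5](=O)[C:8](C)(C)[C:6]1(C)C`

What sits on the reacting atoms of this ketone? C5 is a carbonyl carbon and bears the oxygen, its neighbour C1 bears an exocyclic methylene group, and C8 and C6 each bear two methyl groups. The reaction as drawn is `C=[C:1]1[C:5](=O)[C:8](C)(C)[C:6]1(C)C>>C[C:8](C)=[C:6](C)C.C=[C:1]=[C:5]=O`.

Sorted by what happens to the bonds, this step stands with steps that start from one molecule, from two public data sets, recomputed alike, in which likewise two carbon-carbon bonds break and two carbon-carbon single bonds become double bonds. The class takes in which changing bonds share an atom and leaves out all else in a structure; in size the members go up to 10 non-hydrogen atoms.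

What kind of molecule carries these groups? It is a methylenecyclobutanone: a carbocycle of four ring atoms, running C1, C5, C8, C6 and back to C1, with the carbonyl group and the methylene group on neighbouring ring atoms and the four methyl groups on the other two.

Which bonds of that ring are cut? Two that lie opposite each other: C8-C5 breaks, separating the carbonyl carbon from one dimethyl-substituted carbon, and C6-C1 breaks, separating the methylene-bearing carbon from the other.

What becomes of the two ring bonds that remain? C8-C6 rises to a double bond, and C5-C1 rises to a double bond. One molecule has become two. One product is tetramethylethylene, its new double bond between C8 and C6, each of which now bears two methyl groups. The other is propadienone, a chain of cumulated double bonds in which C1 now stands between the methylene carbon and C5, and C5 between C1 and the oxygen.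

How are these atoms arranged at the saddle point? C1, C5, C8 and C6 form a ring of four atoms there.

Geometries from B3LYP-D3(BJ)/def2-SVP; on them electronic energies in the gas phase, barriers from the minimum at the reactant end of the path. This step's barrier reads 55.7 kcal/mol at B3LYP/def2-SVP and 55.1 kcal/mol at B3LYP-D3(BJ)/def2-SVP, a move by -0.6 kcal/mol. Of its class 67 steps are computed alike: for them that move has a median of -0.5 kcal/mol, and eight of ten lie between -1.0 kcal/mol and -0.1 kcal/mol: this step lies inside that span. A small median move, -0.5 kcal/mol: the allowance is what to mind; take the barrier at B3LYP/def2-SVP of a next step computed alike and add the median of its class; the barrier at B3LYP-D3(BJ)/def2-SVP should lie within 0.5 kcal/mol of that: of the steps counted, eight of ten or more bear that out. This step's own barriers, 55.7 kcal/mol at B3LYP/def2-SVP and 55.1 kcal/mol at B3LYP-D3(BJ)/def2-SVP, differ by 0.6 kcal/mol; with the median added the sum reads 55.2 kcal/mol and misses by 0.1 kcal/mol: within the allowance. This step is one of the 67 steps counted.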